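The trimethylsiloxy member: `C[Si](C)(C)O[C@H]1C[C@@H:8]2[N:4]=[N:5][C@@:6]1(C)[N:2]=[N:3]2>>C[Si](C)(C)O[C@H]1C[CH:8]=[N:4][N:5]=[C:6]1C.[N:3]#[N:2]`

The hydrogen member: `C[C@@:6]12CC[C@@H:8]([N:4]=[N:5]1)[N:3]=[N:2]2>>C[C:6]1=[N:5][N:4]=[CH:8]CC1.[N:3]#[N:2]`

The two reactions drawn here belong to one class: read from left to right, each is a retro-Diels-Alder loss of dinitrogen from the bridged adduct of an azine and an alkene or allene.

What stays the same in the trimethylsiloxy member and the hydrogen member is the core: a bicyclic adduct with two bridgehead carbons, C6 and C8, joined by three two-atom bridges. One bridge is N2 and N3, double-bonded to each other. A second is N4 and N5, also double-bonded. The third is a saturated two-carbon link. C6 carries a methyl group and C8 a hydrogen.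

The drawn change is the same for both members. C6-N2 breaks and N3-C8 breaks, in the same step, and no bond forms between atoms that started unbonded. N2-N3 becomes the triple bond of dinitrogen. C6-N5 rises to a double bond, C8-N4 rises to a double bond, and N4-N5 drops to a single bond.

The one difference lies in the two-carbon link. Its carbon bonded to C6 bears a trimethylsiloxy group, attached through oxygen, in the trimethylsiloxy member, and a hydrogen in the hydrogen member. That puts the group next to C6, an atom that loses a bond. The other link carbon, a methylene, is bonded to C8.

Each member gives dinitrogen and a six-membered ring with two adjacent nitrogens, and that ring keeps the methyl group and the two-carbon link.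

Both levels use one set of geometries, optimised at B3LYP-D3(BJ)/def2-SVP; at 1.0 kcal/mol or less a gap counts as too close to call; all barriers here are electronic energies in the gas phase; for either member a barrier is the height above the reactant at its lowest located minimum.

The trimethylsiloxy member comes to a barrier of 8.9 kcal/mol at B3LYP-D3(BJ)/def2-SVP, the hydrogen member to one of 9.8 kcal/mol; the gap, 0.9 kcal/mol, is too close to call.

The trimethylsiloxy member's barrier stands at 11.8 kcal/mol and the hydrogen member's at 12.9 kcal/mol at ωB97M-V/def2-TZVP; between the two lies a gap of 1.1 kcal/mol, the trimethylsiloxy member being the lower.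

The trimethylsiloxy member's barrier moves by +2.9 kcal/mol from B3LYP-D3(BJ)/def2-SVP to ωB97M-V/def2-TZVP, the hydrogen member's by +3.1 kcal/mol: the gap (the hydrogen member's barrier less the trimethylsiloxy member's) goes from +0.9 kcal/mol to +1.1 kcal/mol and so moves by 0.2 kcal/mol.

Taking the counted pairs of the class together, 416 pairs of 385 reactions, by size, the median move is 3.4 kcal/mol for a barrier and 0.2 kcal/mol for a gap, and eight gaps of ten move by 0.4 kcal/mol or less; of the 71 pairs whose gap is called at B3LYP-D3(BJ)/def2-SVP, the order at ωB97M-V/def2-TZVP is the same in 56, the reverse in none and too close to call in 15; this pair is among those counted.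

When a further pair of the class is taken up, carry the gap over from B3LYP-D3(BJ)/def2-SVP to ωB97M-V/def2-TZVP unchanged and allow 0.4 kcal/mol, which covers eight cases of ten; a single barrier is another matter: its median move, 3.4 kcal/mol, is at least twice the gap's, 0.2 kcal/mol; what is counted is what the change of level does to a pair's gap, not the error of either level.

This pair's own move of the gap, 0.2 kcal/mol, lies within the 0.4 kcal/mol that covers eight cases of ten; too close to call at B3LYP-D3(BJ)/def2-SVP, the pair's order is called at ωB97M-V/def2-TZVP: the trimethylsiloxy member has the lower barrier.

How often such an estimate holds was counted on some computed cases of the class; for further cases it may hold less often.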